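Which groups sit on the reacting atoms in `COc1ccccc1[S@@:6](C)=O.C[C:7](=[O:9])[O:3][OH:5]>>COc1ccccc1[S@@:6](C)(=O)=[O:5].C[C:7]([OH:9])=[O:3]`? S6 bears a methyl group, a doubly bound oxygen and a benzene ring, and that ring carries a methoxy group on the carbon next to the one bonded to S6. C7 bears a methyl group, the doubly bound O9 and the singly bound O3, and O3 is tied to O5, which holds H5. The step drawn here, read from left to right, is an oxidation of a sulfoxide to a sulfone by a peracid. The barrier is computed for the neutral sulfoxide and the neutral peracid in the gas phase, so it gives no rate, and this step alone does not show how a sulfoxide compares with its sulfide.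

Now, which oxygen of the peracid reaches the sulfur? It is O5, the terminal atom of the peroxide link, the one that carries H5. You can count four bonds on the drawing, two that form and two that break. S6-O5 forms and O5-O3 breaks, which hands O5 over from the peracid to the sulfur. And where does H5 go? O5-H5 breaks and H5-O9 forms, placing that hydrogen on the oxygen that was doubly bound to C7. C7-O9 drops to a single bond, and O3-C7 rises to a double bond.

What is new in the products? In the sulfone `COc1ccccc1[S:6](C)(=O)=[O:5]`, S6 now bears two doubly bound oxygens, O5 being the new one. In the acid `C[C:7](=[O:3])[OH:9]`, C7 now bears O3 as its doubly bound oxygen, and O9 holds the former H5.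

Electronic energies in the gas phase, barriers from the separated molecules; both levels on geometries from B3LYP-D3(BJ)/def2-SVP. Between B3LYP-D3(BJ)/def2-SVP and ωB97M-V/def2-TZVP this step's barrier moves by +11.7 kcal/mol: from 5.4 kcal/mol to 17.1 kcal/mol. Its class, 44 steps computed alike, has a median of +11.9 kcal/mol for that change, with eight of ten from +11.0 kcal/mol to +13.0 kcal/mol: this step lies inside that span. For a next step of this class computed alike, add the class's median to its barrier at B3LYP-D3(BJ)/def2-SVP and allow 1.1 kcal/mol either way for the barrier at ωB97M-V/def2-TZVP: of the steps counted, eight of ten or more bear that out. Left as it stands, this step's 5.4 kcal/mol at B3LYP-D3(BJ)/def2-SVP lies 11.7 kcal/mol from its barrier at ωB97M-V/def2-TZVP; once the median is added the distance is 0.2 kcal/mol (the sum: 17.3 kcal/mol): within the allowance. This step is one of the 44 steps counted.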